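The bonds to make and break can be read from `C/[N+:8]([O-:9])=[CH:1]/C#N.C[CH:7]=[S:2]>>C[N:8]1[O:9][C@@H:7](C)[S:2][C@H:1]1C#N`: C1-S2 and O9-C7 form, while C1-N8 and S2-C7 each drop to a single bond. The step drawn here, read from left to right, is a 1,3-dipolar cycloaddition of a nitrone to a thiocarbonyl group. The nitrone carries a methyl group on N8, which bears the formal positive charge, and O9, bonded to N8, bears the formal negative charge. Its carbon C1 is double-bonded to N8 and carries a cyano group and one hydrogen. The partner is a thioaldehyde: C7 is double-bonded to S2 and carries a methyl group and one hydrogen. On the product side stands one neutral molecule, a saturated five-membered ring running N8, O9, C7, S2, C1 and back to N8. The formal charges are gone. C1 and C7 are stereocentres in the drawn product, each with its configuration specified. The two levels differ in how the energy is computed, not in the structures: the geometries are those of B3LYP-D3(BJ)/def2-SVP; by reaction energy is meant the difference between the separate, relaxed molecules of the two sides; the comparison is of electronic energies in the gas phase. The reaction energy of this step is -18.3 kcal/mol at B3LYP/def2-SVP, -25.6 kcal/mol at B3LYP-D3(BJ)/def2-SVP, a shift of -7.3 kcal/mol. Within the class, over 40 counted steps, the shift has its median at -7.9 kcal/mol; -9.8 kcal/mol to -6.5 kcal/mol holds eight of ten; among those counted, this step lies inside that span. On a further step of the class, take 7.9 kcal/mol off its reaction energy at B3LYP/def2-SVP to estimate the one at B3LYP-D3(BJ)/def2-SVP; 1.9 kcal/mol is the margin, as far as that span reaches from the median; it is the shift's spread that the margin measures: how near either level comes to the true value is another matter. For this step the rule yields -18.3 kcal/mol less 7.9 kcal/mol, that is -26.2 kcal/mol; the value computed at B3LYP-D3(BJ)/def2-SVP is -25.6 kcal/mol, a gap of 0.6 kcal/mol, inside the margin.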